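The forecaster's first thought on seeing `[H]/[N:7]=[CH:2]/C(C)[C:5](O)([C:9]#C)[OH:6]` and `C#[C:9][CH:2](C(C)[C:5](O)=[O:6])[NH2:7]` side by side would be of a group transfer inside one molecule. Let us put that on the board. The ethynyl carbon C9 sits on C5, the carbon that also bears two hydroxyl groups, and it has to end up on the imine carbon C2. The proton H6 sits on O6 and has to end up on N7. So C5-C9 breaks and C2-C9 forms, O6-H6 breaks and N7-H6 forms, and the six reacting atoms close a ring at the transition state.

How did the reasoning go from there? The forecaster reasoned that the collapse of the diol carbon to a carboxylic acid should make the step strongly downhill. It reasoned that an alkynyl carbon should migrate more readily than a saturated alkyl group would, since its sp character should let it tolerate negative character while it is in transit. The forecaster argued that protonation of N7 alongside the transfer should make C2 a better place for C9 to land, and that this should bring the barrier down further. Against that, the forecaster thought that cutting a carbon-carbon single bond in a cyclic gas-phase process should still be costly, and that the linear alkyne, which it mistakenly placed in the ring (C9 is a ring atom, but the triple bond lies outside), should add to the cost. On the geometry, the forecaster expected C5-C9 to be stretched but still substantial, and it expected C2-C9 to be the longer of the two contacts to C9. The forecaster pictured C9 roughly midway between its two partners, so it guessed a central transition state.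

Now we turn to the optimised saddle point, and we take the geometry before any energy. We begin with the bond that has to go. The starting structure has a C5-C9 distance of 1.49 Å at the reactant end of the path, and the saddle point shows a C5-C9 distance of 1.93 Å at the transition state. For this breaking bond, the forecast of 2.05 Å for C5-C9 came out 0.12 Å too long, which counts as a hit. Next, the contact on the other side of C9, where the calculation finds a C2-C9 distance of 2.27 Å. The forecast of 2.25 Å for C2-C9 came out 0.02 Å too short, which counts as a hit. The proton is the remaining part of the ring, and its two contacts are an O6-H6 distance of 1.64 Å and an N7-H6 distance of 1.07 Å.

Distances tell us where the atoms are; we also want to know how much bonding has changed hands. A word on terms: by bond order is meant the Wiberg bond order in the IAO basis, by charge the IAO charge. For the two bonds to the proton, O6-H6 has covered 82% of the way to its product bond order at the transition state, and N7-H6 has covered 79% of the way to its product bond order. For the two bonds to the ethynyl carbon, C5-C9 has covered 49% of the way to its product bond order, and C2-C9 has covered 21% of the way to its product bond order. Over the whole ring, the four forming and breaking bonds have made 58% of their change in bond order on average. That brings us to where the saddle point lies on the path: the blind forecast that the transition state would be central holds: the saddle point is central.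

What moves as the system crosses the top? The saddle point has a single imaginary frequency of 538i cm-1, and within that mode C5-C9 makes up 41% of the stretching of the four forming and breaking bonds in the imaginary mode, while N7-H6 makes up 4% of the stretching of the four forming and breaking bonds in the imaginary mode.

Only the energy is left on the board. Our convention: what follows is electronic energy at B3LYP-D3(BJ)/def2-SVP in the gas phase wherever nothing else is named, with each barrier counted from the minimum at the reactant end of the path. Between the two ends, the computed path has a -24.5 kcal/mol reaction energy in electronic energy between the minima at the two ends of the path at B3LYP-D3(BJ)/def2-SVP in the gas phase. The climb to the six-atom ring comes out as a barrier of 41.5 kcal/mol in electronic energy above the minimum at the reactant end of the path at B3LYP-D3(BJ)/def2-SVP in the gas phase. On that height, the blind forecast of 33.0 kcal/mol for the barrier in electronic energy above the minimum at the reactant end of the path at B3LYP-D3(BJ)/def2-SVP in the gas phase came out 8.5 kcal/mol too low.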